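I start with the bonds that form and break, and I read them off this step: `COc1nc(OC)c2scc([C@H]3C[C:5](=[O:4])[C@@H](CO)O3)c2n1.[RuH:6]<-1<-2<-3<-4<-56(<-[cH]7[cH]5[cH]4[cH]3[cH]1[cH]27)<-[NH2:3]CC[N]6S(=O)(=O)C>>COc1nc(OC)c2scc([C@H]3C[C@@H:5]([OH:4])[C@@H](CO)O3)c2n1.[Ru:6]1<-2<-3<-4<-5<-6([NH:3]CC[N]1S(C)(=O)=O)<-[cH]1[cH]6[cH]2[cH]3[cH]5[cH]14`. As drawn, C5-H6 and O4-H3 form, and Ru6-H6 and N3-H3 break. The change drawn is a transfer of two hydrogens, one from ruthenium and one from nitrogen, to a carbonyl group. Now the metal. Ru6 carries H6 and N3, and N3 carries H3. In the starting complex Ru6 bears benzene and a mesylated ethylenediamine. A neural network potential named OrbMol v2 supplied the structures and energies. Now the acceptor. C5 sits in a five-membered ring and carries O4 as a ketone. One ring neighbour bears a hydroxymethyl group. The ring also carries a thiophene fused to a dimethoxypyrimidine. The two molecules make up one complex at the start and at the end. This is a single step of the cycle, from a complex taken as formed. I keep that frame in mind.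

The forecaster saw the drawing, the kind of step, the method and a note on the starting form, but no number. The forecaster judged that the neutral benzene ring and the mesylated nitrogen drew electron density from Ru6, which made the hydride less eager but H3 on N3 more acidic, and it reasoned that the two transfers stayed well matched. It reasoned that ring strain and the neighbouring ring oxygen both favoured attack at C5 and lowered the barrier, but it was mistaken about the strain, since addition to a five-membered ring ketone usually adds eclipsing strain and brings no net relief. It expected a single concerted, asynchronous, outer-sphere saddle point, with H6 moving ahead of H3 while the N3-H3 hydrogen bond already held O4. It noted that the same hydrogen bond stabilised the bound start and counted against the barrier. It weighed the costly loss of the metal-hydride and amine bonds against the strain relief it had wrongly assumed, the stronger carbon-hydrogen and oxygen-hydrogen bonds and the contact of the alcohol with N3, and it judged the step mildly downhill. It pictured a slightly early transfer, with Ru6-H6 stretched only modestly and C5-H6 still long.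

Now I turn to the calculation. OrbMol v2 imitates ωB97M-V/def2-TZVPD, and a small network taught at this level on similar steps corrected its electronic energies. Zero-point energy is left out of the electronic energies, and a hydrogen moves in this step. Gas-phase electronic energy is meant, measured from the starting form. I climb to a saddle point 15.8 kcal/mol above the start. One conformer and arrangement of the partners was followed, and a lower one may exist. For the barrier the forecast stood at 9.0 kcal/mol, 6.8 kcal/mol too low. The end lies 3.6 kcal/mol above the start. The guess of -4.0 kcal/mol for end minus start turned out 7.6 kcal/mol too low. From the end I face a barrier of 12.2 kcal/mol for the way back.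

Where is the hydride at the transition state? At the transition state the hydride lies nearer to carbon than to the metal but still bridges both, and the proton is on the move. C5-H6 comes to 1.19 Å in the transition structure. On C5-H6 in the transition state the forecaster offered 1.55 Å, which is 0.36 Å too long. Ru6-H6 is 1.89 Å at the saddle. The guess for Ru6-H6 at the saddle point, 1.70 Å, lay 0.19 Å too short. Now I check H3. O4-H3 is 1.31 Å at the saddle, and at the saddle point N3-H3 comes to 1.20 Å. I read the angles next. The angle Ru6-H6-C5 measures 154° at the saddle point, and the angle N3-H3-O4 is 167° in the transition state. Two last distances remain. Ru6-N3 is 2.09 Å in the transition structure, and O4-C5 is 1.32 Å in the transition state. No bond lengths are given for the start and the end, as too few were checked. The path runs through to the alcohol, and it is less sure that no ion pair, with the hydride alone moved, lies on the way behind a saddle point of its own.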